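Take nothing on trust; begin with what the drawing shows. The reactant `[H]/[N:6]=[C:7](/C)[CH:5]=[C:9]=O` is an open chain. N6 carries one hydrogen and is double-bonded to C7. C7 also bears a methyl group and is joined to C5. C5 carries one hydrogen and is double-bonded to C9, and C9 is double-bonded to an oxygen atom at the end of the chain. The product `C[C@:7]12[C:9](=O)[C@H:5]1[NH:6]2` holds the same atoms in two three-membered rings that share the C7-C5 bond. One ring consists of C7, C5 and C9, the other of C7, C5 and N6. C9 keeps its double bond to oxygen, N6 keeps its hydrogen, and the methyl group stays on C7.

Which bonds have to change for that? C7-C9 forms. C5-N6 forms. C5-C9 drops to a single bond, and C7-N6 drops to a single bond. The four reacting atoms C5, N6, C7 and C9 make up a ring of four atoms at the transition state.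

The drawing leaves several things open. How high is the barrier? Where on the path does the transition state lie? Do the bonds change in one go or in separate phases? Which of the two new bonds has come further at the top?

Two conventions have to be fixed, or the numbers mean nothing. For the energies, what follows is electronic energy at B3LYP-D3(BJ)/def2-SVP in the gas phase wherever nothing else is named, with each barrier counted from the minimum at the reactant end of the path. For the electronic description, the charges are IAO charges and the bond orders are of Wiberg's kind, in the IAO basis.

Now to the reactant end of the path. What has to be known there is how the two pairs of atoms stand that are to be joined, and what the energy is. The calculation gives that at 4% of the stretch of the path in which the bonds change the electronic energy at B3LYP-D3(BJ)/def2-SVP in the gas phase is 32.7 kcal/mol above the minimum at the reactant end of the path, with C7-C9 at 2.02 Å (bond order 0.13), C5-N6 at 2.29 Å (0.06).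

Next, the shape of the path as a whole. According to the calculation, along the path the bonds change in one stage.

Then the position of the top. The calculation finds that the transition state comes at 53% of the stretch of the path in which the bonds change. Measured on the bonds themselves, judged by how far the bond changes have come, the transition state is central.

A sceptic asks next how each new bond fares on its own. For the carbon-carbon closure the calculation gives that C7-C9 is half changed at 42% of the stretch of the path in which the bonds change. For the carbon-nitrogen closure it gives that C5-N6 is half changed at 55% of that stretch. And at the top itself, at the transition state, C5-N6 is less advanced than C7-C9.

What does the top cost? The calculation gives a barrier of 79.6 kcal/mol in electronic energy above the minimum at the reactant end of the path at B3LYP-D3(BJ)/def2-SVP in the gas phase. Is that number an oddity of one functional? On the same geometries the second method gives a barrier of 79.2 kcal/mol in electronic energy above the minimum at the reactant end of the path at ωB97M-V/def2-TZVP//B3LYP-D3(BJ)/def2-SVP in the gas phase.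

One thing remains to look at: the product end, where both three-membered rings are to be closed. What has to be known is the length and bond order of each new bond there, and the energy that the molecule still holds. The calculation gives that at 99% of the stretch of the path in which the bonds change the electronic energy at B3LYP-D3(BJ)/def2-SVP in the gas phase is 49.5 kcal/mol above the minimum at the reactant end of the path, with C7-C9 at 1.47 Å (bond order 0.96), C5-N6 at 1.56 Å (0.92).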